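Two bonds have to be made in `c1ccc([N+:8](=[CH2:6])[O-:7])cc1.FC[C:9]#[CH:2]>>FC[C:9]1=[CH:2][CH2:6][N:8](c2ccccc2)[O:7]1`: C6-C2 and O7-C9. Read it atom by atom, and take on trust only what stands there. On the left is `[CH2:6]=[N+:8]([O-:7])c1ccccc1`, in which C6 is a methylene end joined by a double bond to N8; N8 also carries the phenyl group and O7, and the drawing gives N8 a formal positive charge and O7 a formal negative one. Its partner is `[CH:2]#[C:9]CF`, in which C2 is the terminal carbon of a triple bond to C9, and C9 carries the fluoromethyl group. On the right is `FC[C:9]1=[CH:2][CH2:6][N:8](c2ccccc2)[O:7]1`, which holds a ring of five atoms. So C6 ends up on the terminal carbon, and O7 on the carbon that bears the fluoromethyl group. C6-N8 drops to a single bond. C2-C9, triple on the left, is double on the right. The step drawn here, read from left to right, is a 1,3-dipolar cycloaddition of a nitrone to an alkyne.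

The drawing shows the two ends of the path; for what lies between them a sceptic asks for distances and energies at C6, C2, O7 and C9. Two conventions go with the numbers. Unless something else is named, barriers are counted from the complex of the two partners and given in electronic energy, in the gas phase, at B3LYP-D3(BJ)/def2-SVP. The charges are IAO charges and the bond orders are of Wiberg's kind, in the IAO basis.

How far apart do C6 and C2 stand, and O7 and C9, at the start of the stretch? In the calculation, 2% into the stretch of the path in which the bonds change, the electronic energy at B3LYP-D3(BJ)/def2-SVP in the gas phase stands at 3.6 kcal/mol above the complex of the two partners; C6-C2 is 2.65 Å long (bond order 0.07), O7-C9 is 2.55 Å long (0.06). Where, on the way of C6 to C2 and of O7 to C9, does the transition state lie? The transition state lies at 35% of the stretch of the path in which the bonds change. How high is the saddle that C6 and O7 have to cross? The calculation gives a 9.2 kcal/mol barrier above the complex of the two partners, in electronic energy at B3LYP-D3(BJ)/def2-SVP in the gas phase. Beside it stands a 13.0 kcal/mol barrier above the complex of the two partners, in electronic energy at ωB97M-V/def2-TZVP//B3LYP-D3(BJ)/def2-SVP in the gas phase. And how far have C6-C2 and O7-C9 come at that saddle? Early or late is judged here by the bond orders: on average the two forming bonds have come 28% of their way at the transition state (early under 40%, late over 60%), which makes it early; the place on the way, in per cent of the stretch, is a second measure.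

Do C6-C2 and O7-C9 change together, or does one run ahead of the other? Along the path O7-C9 lags behind C6-C2. At which place does each of the two reach the midpoint of its change? C6-C2 reaches half of its change at 45% of the stretch of the path in which the bonds change, and O7-C9 reaches half of its change at 60% of that stretch.

What do C6 and C2, and O7 and C9, look like further on? On the computed path, 48% into the stretch of the path in which the bonds change, the electronic energy at B3LYP-D3(BJ)/def2-SVP in the gas phase stands at 6.5 kcal/mol above the complex of the two partners; C6-C2 is 1.96 Å long (bond order 0.58), O7-C9 is 2.12 Å long (0.39). At 48% of that stretch the path is not yet at its end: the energy there lies 55.8 kcal/mol above the minimum at the product end of the path. The calculation finds a reaction energy that comes to -49.3 kcal/mol between the minima at the two ends of the path, in electronic energy at B3LYP-D3(BJ)/def2-SVP in the gas phase.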